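The bonds to be made and broken are read off the labelled reaction `C/[CH:5]=[N+:6](/C)[O-:1].C/[N:3]=[CH:2]/CC(F)F>>C[C@@H:5]1[N:6](C)[O:1][C@H:2](CC(F)F)[N:3]1C`. As drawn, from left to right, this step is a 1,3-dipolar cycloaddition of a nitrone to an imine. Two bonds form, C5-N3 and O1-C2, and each joins an atom of one reactant to an atom of the other. On the left stands the nitrone `C/[CH:5]=[N+:6](/C)[O-:1]`: C5 is doubly bonded to N6, which carries the formal positive charge, and O1 carries the formal negative charge. A methyl group stands on C5 and another on N6. Beside it stands the imine `C/[N:3]=[CH:2]/CC(F)F`, with its double bond between N3 and C2. N3 bears a methyl group, and C2 bears a difluoroethyl chain, whose two fluorine atoms share the carbon at the end of the chain, two bonds away from C2. On the right stands one molecule, `C[C@@H:5]1[N:6](C)[O:1][C@H:2](CC(F)F)[N:3]1C`. Its ring has five atoms, running O1, N6, C5, N3, C2 and back to O1. C5-N6 drops to a single bond, and N3-C2 drops to a single bond. The formal charges of N6 and O1 are gone. C5 and C2, each with a double bond on the left, are stereocentres on the right, each drawn with a defined configuration. The class is one in which two molecules become one; the geometries, the harmonic frequencies and the energies all come from one level, B3LYP-D3(BJ)/def2-SVP in the gas phase; each reaction energy is the difference between the separate, relaxed molecules of the two sides: what the product side has, less what the reactant side has; 298.15 K, every species an ideal gas at 1 atm. In electronic energy the reaction energy is -24.8 kcal/mol, in free energy -5.8 kcal/mol: this step's correction comes to +19.0 kcal/mol. Two molecules end as one, so free motion has turned into vibration: the entropy term alone comes to +15.8 kcal/mol; beside the entropy term stands +3.2 kcal/mol of zero-point energy and thermal enthalpy. Class aside, over 22,021 computed steps in which two molecules become one, none larger than 28 non-hydrogen atoms, the median correction is +18.1 kcal/mol, four in five from +16.1 kcal/mol to +19.7 kcal/mol; where no class is known, add 18.1 kcal/mol to the electronic reaction energy and keep a margin of 2.0 kcal/mol. That margin comes from the classes counted, most of them cycloadditions, and does not hold for every class: many steps that join two molecules add only about 15 kcal/mol. Within the class, over 73 counted steps, the correction has its median at +17.6 kcal/mol; +17.0 kcal/mol to +18.6 kcal/mol holds four of five; this step's own correction lies over that range. With the class known, add 17.6 kcal/mol to a further step's electronic reaction energy to get the one in free energy, with a margin of 1.0 kcal/mol (how far that range reaches from its median); the two margins come from how far the corrections scatter; the error of the level itself is in neither. This step by the coarser rule: -6.7 kcal/mol, against -5.8 kcal/mol from the calculation, a gap of 0.9 kcal/mol, inside that rule's margin of 2.0 kcal/mol. The class's rule yields -24.8 kcal/mol plus 17.6 kcal/mol, that is -7.2 kcal/mol, and leaves 1.4 kcal/mol to the computed -5.8 kcal/mol: outside the class's margin of 1.0 kcal/mol; here the coarser rule comes nearer.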